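The forecaster had the drawn structures, the list of bonds that change, the level and the medium in front of it. It had no energy, no length and no bond order from the calculation. The reaction as drawn is `O=CC=C=[CH:4][CH:5]=[O:9]>>[O+:9]#[C-:5].O=CC=C=[CH2:4]`.

What happens to the atoms? The reactant `O=CC=C=[CH:4][CH:5]=[O:9]` is a chain of five carbons with an aldehyde group at each end and an allene unit between them. C5 is the carbon of one aldehyde group. It bears H5 and O9 and is bonded to C4, an end of the allene unit. C4-H5 forms, while C5-H5 and C5-C4 break. C5 and O9 leave as carbon monoxide, `[C-]#[O+]`, and the remaining chain, `C=C=CC=O`, is an allene with one aldehyde group.

How costly should this be? The forecaster reasoned that a single bond to a carbonyl carbon must break in this step. It expected H5 to be weakly bound to both carbons in a tight bridged arrangement. It thought the overlap would be poor, since H5 should approach C4 roughly side-on to the breaking bond. The forecaster judged that C4 would accept the hydrogen through an in-plane orbital. It argued that the allene and the remote aldehyde group would give some conjugative stabilisation. It concluded that the barrier should lie a little under that of a plain saturated aldehyde and that the step would still be hard.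

What should the saddle point look like? The forecaster expected C5-C4 to be substantially stretched by then. It pictured H5 between the two carbons and somewhat closer to C5. It reasoned that the breaking bond would be far along and that the fragments would be nearly formed. It concluded that the transition state would be late.

How many stages does the path have, and what moves in it? The path has a single stage, with a single imaginary frequency of 1387i cm-1. Of the stretching of the three forming and breaking bonds in the imaginary mode, C4-H5 makes up 95%.

How high is the climb? Barriers are counted from the minimum at the reactant end of the path; unless something else is named they are given in electronic energy, in the gas phase, at ωB97M-V/def2-TZVP//B3LYP-D3(BJ)/def2-SVP. The step as a whole comes with a reaction energy of -1.9 kcal/mol in electronic energy between the minima at the two ends of the path at ωB97M-V/def2-TZVP//B3LYP-D3(BJ)/def2-SVP in the gas phase. For the climb itself, with the saddle point and the minima on both sides kept as optimised at B3LYP-D3(BJ)/def2-SVP, the barrier in electronic energy above the minimum at the reactant end of the path in the gas phase comes to 74.5 kcal/mol at B3LYP-D3(BJ)/def2-SVP, 75.2 kcal/mol at M06-2X/def2-TZVP and 76.2 kcal/mol at ωB97M-V/def2-TZVP. The blind forecast of 79.0 kcal/mol for the barrier in electronic energy above the minimum at the reactant end of the path at ωB97M-V/def2-TZVP//B3LYP-D3(BJ)/def2-SVP in the gas phase lies 2.8 kcal/mol over the calculated value.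

How far have the atoms moved? The link between the two carbons shows C5-C4 measuring 1.49 Å at the reactant end of the path and C5-C4 measuring 2.25 Å at the transition state. The forecast of 2.05 Å for C5-C4 is 0.20 Å shorter than the calculated value. Next comes the new partner of the hydrogen, with C4-H5 measuring 1.10 Å at the product end of the path and C4-H5 measuring 1.89 Å at the transition state. The forecast of 1.40 Å for C4-H5 is 0.49 Å shorter than the calculated value. The old bond of the hydrogen shows C5-H5 measuring 1.12 Å at the reactant end of the path and C5-H5 measuring 1.09 Å at the transition state. C5-H5 at the transition state, 1.09 Å, is shorter than C4-H5, 1.89 Å.

Where does the charge go as the hydrogen moves? By bond order is meant the Wiberg bond order in the IAO basis, by charge the IAO charge, at B3LYP-D3(BJ)/def2-SVP. The hydrogen carries 0.09 e on H5 at the reactant end of the path and 0.28 e on H5 at the transition state. Its new partner carries -0.24 e on C4 at the reactant end of the path and -0.40 e on C4 at the transition state. The carbon that leaves with the oxygen carries 0.26 e on C5 at the reactant end of the path and 0.27 e on C5 at the transition state.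

How far has each bond come? The saddle point shows a bond order of 0.43 for C5-C4 and a bond order of 2.24 for C5-O9. The bond order of C5-H5 at the transition state, 0.85, is larger than that of C5-C4, 0.43. C5-C4 has made 57% of its change in bond order at the transition state, C4-H5 has made 5% of its change in bond order, and C5-H5 has made 6% of its change in bond order. On average the three forming and breaking bonds stand at 23% of their change in bond order, and the step has a synchronicity of 0.23 at the transition state. Along the path C4-H5 lags behind C5-C4, and along the path C5-C4 changes before C5-H5. As to the position along the path, the blind forecast that the transition state would be late does not hold: the saddle point is early.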